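`CC[C@@:5]1(C)[C:8](=O)[CH:1]=[C:4]1C`

C5 carries an ethyl group and a methyl group, C4 carries a methyl group, C1 carries one hydrogen, and C8 is the carbonyl carbon. The step as drawn is `CC[C@@:5]1(C)[C:8](=O)[CH:1]=[C:4]1C>>CC/[C:5](C)=[C:4](\C)[CH:1]=[C:8]=O`.

What kind of ring is this? The reactant is a cyclobutenone: C5, C8, C1 and C4 form a ring of four carbons. The ring holds one carbon-carbon double bond, between C1 and C4, and the carbonyl oxygen stands outside the ring on C8.

Which bond is lost? C8-C5 is present in the reactant and absent in the product, and it is the one bond that breaks. No bond forms, so the ring opens into a chain. This bond joins the carbonyl carbon to the carbon with two alkyl groups and no hydrogen.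

What becomes of the other ring bonds? C8-C1 rises to a double bond, and C8 then has two double bonds, one to oxygen and one to C1. That unit is a ketene. C4-C5 rises to a double bond. C1-C4 drops to a single bond. The drawn structures have two double bonds on the reactant side and three on the product side, and the product is a vinylketene.

What happens at C5? In the reactant it is a stereocentre, with ethyl, methyl, C8 and C4 as its four different neighbours. In the product it has three neighbours and is part of an alkene. As drawn, the ethyl group on C5 is cis to the methyl group on C4.

How high is the barrier to this opening?

No structure was relaxed in a solvent: each number there rests on single points at the gas-phase geometries and is set against the gas phase; energies are electronic, at B3LYP-D3(BJ)/def2-SVP, the barrier counted from the minimum at the reactant end of the path; 0.5 kcal/mol or less counts as about the same.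

For this ring opening the calculation finds a barrier of 29.8 kcal/mol in the gas phase.

For acetonitrile, the conductor-like model raises the barrier by 1.8 kcal/mol; SMD raises it by 1.8 kcal/mol.

For toluene, the conductor-like model raises the barrier by 0.9 kcal/mol; SMD raises it by 0.9 kcal/mol.

In the conductor-like model the barrier comes out 0.9 kcal/mol higher in acetonitrile than in toluene.

The charges are IAO charges.

The labelled atoms are C5, C8, C1 and C4, the ring carbons of the reactant as drawn, and the bonds that change at them are C8-C5, C8-C1, C4-C5 and C1-C4.

At the transition state the labelled atoms bear 0.14 e more charge, signs aside, than at the reactant end of the path.

In every 100 steps computed alike whose labelled atoms bear over 0.10 e more charge, signs aside, at the transition state, acetonitrile in the conductor-like model lowers the barrier in 64, raises it in 16 and leaves it about the same in 20: this step belongs to the 16 with the higher barrier; in SMD acetonitrile raises this step's barrier.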